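`[H]/N=C(/N)[CH:9](N)[C:1]#[N:2]`

A: Start with the ring of three atoms at the saddle point: C9, C1 and N2. In `[H]/N=C(/N)[CH:9](N)[C:1]#[N:2]` the cyano group hangs on C9 through its carbon, C1. In `[H]/N=C(/N)[CH:9](N)[N+:2]#[C-:1]` the same two atoms hang on C9 through nitrogen, N2, which now carries a formal positive charge, while C1 is terminal and formally negative.

B: So two bonds change, and the amino group and the amidine group on C9 stay as drawn?

A: Yes. C9-N2 forms and C9-C1 breaks, in the same step. The bond joining C1 and N2 is drawn triple on both sides. The whole reaction is `[H]/N=C(/N)[CH:9](N)[C:1]#[N:2]>>[H]/N=C(/N)[CH:9](N)[N+:2]#[C-:1]`.

B: Where do the geometries come from?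

A: The saddle point and the two minima beside it were optimised at B3LYP-D3(BJ)/def2-SVP in the gas phase. The other two levels are single points on those geometries.

B: Then the open questions are these. How high is the climb to that three-membered arrangement? And how much does the number move when the level changes?

A: A convention before any number: energies are given in electronic energy at B3LYP-D3(BJ)/def2-SVP in the gas phase, unless something else is named, and a barrier is counted from the minimum at the reactant end of the path.

B: Take the shifts ahead of the barriers. Begin with the level that shares its basis set with the geometry's own.

A: For this saddle point the calculation gives that going from B3LYP-D3(BJ)/def2-SVP to B3LYP/def2-SVP//B3LYP-D3(BJ)/def2-SVP, in electronic energy in the gas phase, raises the barrier, counted from the minimum at the reactant end of the path, by 1.2 kcal/mol.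

B: And the level with the other name and the other basis set?

A: There the calculation gives that going from B3LYP-D3(BJ)/def2-SVP to ωB97M-V/def2-TZVP//B3LYP-D3(BJ)/def2-SVP, in electronic energy in the gas phase, moves the barrier, counted from the minimum at the reactant end of the path, by 0.6 kcal/mol, which counts as about the same.

B: Now the barriers themselves, in the same order of levels, with the geometry's own level as the start.

A: The calculation gives that on the geometries optimised at B3LYP-D3(BJ)/def2-SVP, the saddle point's and those of the minima on both sides, the barrier in electronic energy above the minimum at the reactant end of the path in the gas phase comes to 49.0 kcal/mol at B3LYP-D3(BJ)/def2-SVP, 50.1 kcal/mol at B3LYP/def2-SVP and 48.4 kcal/mol at ωB97M-V/def2-TZVP.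

B: What about the two ends of the path? How far apart in energy are the minima, level by level?

A: At the geometry's own level the calculation gives a reaction energy in electronic energy between the minima at the two ends of the path at B3LYP-D3(BJ)/def2-SVP in the gas phase that comes to 16.8 kcal/mol.

B: And the next one?

A: There it gives a reaction energy in electronic energy between the minima at the two ends of the path at B3LYP/def2-SVP//B3LYP-D3(BJ)/def2-SVP in the gas phase that comes to 17.0 kcal/mol.

B: And the third?

A: For that one the calculation gives a reaction energy in electronic energy between the minima at the two ends of the path at ωB97M-V/def2-TZVP//B3LYP-D3(BJ)/def2-SVP in the gas phase that comes to 16.8 kcal/mol.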